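Take the structures as drawn, because they are all that can be trusted at this stage: `c1cc2nc(c(/[CH:7]=[CH:9]/C(NCc3ccc(cc3)C(Nc3ccccc3N)=O)=O)n2cc1)C.[cH:4]1[cH:2][cH:1][cH:8]o1>>C(c1ccc(CNC([C@H:9]2[C@H:8]3[CH:1]=[CH:2][C@@H:4]([C@@H:7]2c2n4ccccc4nc2C)O3)=O)cc1)(=O)Nc1ccccc1N`. On the substrate, C7 carries a fused two-ring heterocycle bearing a methyl group, and C9 carries the carbonyl carbon of an amide. Each of these alkene carbons holds one hydrogen. Beyond the amide nitrogen lie a methylene group, a benzene ring and a second amide, whose nitrogen holds an aminophenyl group; none of these sits on a reacting atom. In the furan, C4 and C8 are the carbons bonded to the ring oxygen, each with one hydrogen. C2 sits next to C4, and C1 sits next to C8.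

The reaction is a Diels-Alder reaction.

Comparing the two sides, C7-C4 forms and C9-C8 forms. C7-C9 becomes single; so does C4-C2, and so does C1-C8. C2-C1 becomes double. In the product, the ring oxygen bridges C4 and C8.

The drawing settles nothing further, so what has to be known? Are the new bonds equally long at the transition state, or is one shorter? How much bonding does each changing bond show there? Which partner gives electrons? What is the barrier, and where does the step stop? OrbMol v2 (a neural network potential) gave both energies and geometries. The potential was fitted to ωB97M-V/def2-TZVPD. Geometries and energies both include a correction from a small network taught on related steps at the potential's target DFT level.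

Lengths come next, and C7-C4 at the saddle, 2.11 Å, and C9-C8, 2.08 Å, are about the same. Beside these stand C7-C4 measuring 1.57 Å at the path's end and C9-C8 measuring 1.57 Å at the end of the path.

Distances alone are a weak guide to bonding, which needs its own measure: GFN2-xTB supplied charges and Wiberg bond orders. For the new bonds, the saddle point has C7-C4 with a bond order of 0.37 in the transition structure and C9-C8 with a bond order of 0.38. Between the alkene carbons, the calculation shows C7-C9 with a bond order of 1.37. Inside the furan ring stand C4-C2 with a bond order of 1.31, C2-C1 with a bond order of 1.56 and C1-C8 with a bond order of 1.29.

Which way does charge go between the partners? The furan has given up electron density at the transition state. On the other side, the substrate has taken up electron density at the transition state.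

Energy is the remaining question, and its terms need stating. The zero is the separated molecules, in gas-phase electronic energy. The step faces an activation barrier of 21.9 kcal/mol. Where does it stop? For the step as drawn, the calculation gives an energy of reaction of -7.2 kcal/mol between the separate, relaxed molecules of both sides. One starting conformer stands behind the barrier. The carbonyl group on the alkene lies under the diene (endo), and the other approach is not told here.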